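Start at the reactant end, with every bond still as drawn on the left-hand side of this scheme: `[N-:3]=[N+:7]=[O:6].C[Si](C)(C)[C:4](C)=[CH2:8]>>C[Si](C)(C)[C@@:4]1(C)[N:3]=[N:7][O:6][CH2:8]1`. Two molecules go in. One of them, `[N-:3]=[N+:7]=[O:6]`, is a chain of three atoms: N3 at one end with a formal minus charge, N7 in the middle with a formal plus charge, and O6 at the other end. The other, `[CH2:8]=[C:4](C)[Si](C)(C)C`, is an alkene. Its C4 carries a methyl group and a trimethylsilyl group, and its C8 is a methylene end. The step drawn here, read from left to right, is a 1,3-dipolar cycloaddition of nitrous oxide to an alkene.

Lay the two side by side and the changes can be read off by hand. Two bonds form: O6-C8 joins the oxygen end of the chain to the methylene end of the alkene, and N3-C4 joins the nitrogen end to the carbon that holds the silicon. C8-C4 drops to a single bond, and so does O6-N7. What comes out is `C[C@@:4]1([Si](C)(C)C)[CH2:8][O:6][N:7]=[N:3]1`, a ring of five atoms. Read around the ring, the atoms run C4, N3, N7, O6, C8 and back to C4. C4 keeps its methyl group and its trimethylsilyl group.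

Now for the calculation. Here the level is B3LYP-D3(BJ)/def2-SVP in the gas phase, energies are told in electronic energy and a barrier is measured from the complex of the two partners, save where something else is named. The bond orders are of Wiberg's kind, in the IAO basis. The path runs in one stage.

Three things matter to anyone planning with this step: where the transition state lies, how high it stands and how far the new bonds have got there. Where does the transition state lie? 46% of the stretch of the path in which the bonds change lies before the transition state. The atoms to look at there are O6 with C8, and N3 with C4. 46% of the way along the stretch of the path in which the bonds change, the electronic energy at B3LYP-D3(BJ)/def2-SVP in the gas phase lies 25.8 kcal/mol above the complex of the two partners; O6-C8 measures 2.05 Å (bond order 0.36), N3-C4 measures 2.04 Å (0.42).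

How high is the barrier that a chemist has to get over here? The calculation gives a 25.8 kcal/mol barrier at B3LYP-D3(BJ)/def2-SVP in the gas phase, in electronic energy, above the complex of the two partners. Beside it stands a 30.0 kcal/mol barrier at ωB97M-V/def2-TZVP//B3LYP-D3(BJ)/def2-SVP in the gas phase, in electronic energy, above the complex of the two partners.

How far have the two forming bonds come at the transition state? At the transition state the two forming bonds stand, on average, at 40% of their change in bond order; under 40% counts as early and over 60% as late, so it is central; the per cent of the stretch measures something else, the place on the way.

Now stay with the same two pairs of atoms, O6 with C8 and N3 with C4, and move on toward the right-hand side of the scheme. 97% of the way along the stretch of the path in which the bonds change, the electronic energy at B3LYP-D3(BJ)/def2-SVP in the gas phase lies 0.4 kcal/mol above the complex of the two partners; O6-C8 measures 1.52 Å (bond order 0.88), N3-C4 measures 1.57 Å (0.91). The point at 97% of that stretch is not the path's end: its energy stands 4.9 kcal/mol above the minimum at the product end of the path. The calculation finds a -4.5 kcal/mol reaction energy at B3LYP-D3(BJ)/def2-SVP in the gas phase, in electronic energy, between the minima at the two ends of the path.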